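`F/[CH:6]=[CH:8]/[CH:7]=[CH2:4].C=CC(=O)[CH:1]=[CH2:9]`

Start with the atoms that have to react and with what is attached to them. Every member pairs a four-carbon chain with `C=CC(=O)[CH:1]=[CH2:9]`. In that partner, C1 and C9 are the reacting ends of one vinyl group: C1 bears the carbonyl carbon, and C9 is a bare methylene end. In the chain, C4 is also a bare methylene end, C7 and C8 carry hydrogen alone, and C6 carries the one group that varies. For the fluoro member the reaction is drawn as `F/[CH:6]=[CH:8]/[CH:7]=[CH2:4].C=CC(=O)[CH:1]=[CH2:9]>>C=CC(=O)[C@@H:1]1[CH2:4][CH:7]=[CH:8][C@@H:6](F)[CH2:9]1`.

Two bonds form in all eight members, C4-C1 and C6-C9, and at the transition state the reacting atoms form a ring of six atoms. C7-C8 rises to a double bond. C4-C7 drops to a single bond, C8-C6 drops to a single bond, and C1-C9 drops to a single bond.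

The varied group therefore stands directly on a reacting atom, one of the two that take up a new bond. The other new bond, at C4, lies three bonds along the chain from C6.

What differs is the atom that joins the group to C6. In the fluoro, chloro and bromo members, `[CH2:4]=[CH:7]/[CH:8]=[CH:6]/F`, `[CH2:4]=[CH:7]/[CH:8]=[CH:6]/Cl` and `[CH2:4]=[CH:7]/[CH:8]=[CH:6]/Br`, a halogen atom sits on C6. In the methylthio and methoxy members, `C=C/C=C/SC` and `C=C/C=C/OC`, a sulfur or an oxygen atom sits there and bears a methyl group. In the trifluoromethyl and methyl members, `C=C/C=C/C(F)(F)F` and `C=C/C=C/C`, the joining atom is carbon. In the nitro member, `C=C/C=C/[N+](=O)[O-]`, it is a nitrogen atom with a formal positive charge.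

None of this settles anything yet. What has to be known? Does a change of the joining atom alter the height of the barrier, and by how much? Does the energy of the whole step vary? Have the two new bonds come equally far at the transition state? Does C6 carry one charge across the series, or several? The drawings answer none of these, and each needs its own number.

Energies come first, and their convention has to be fixed. For all of them, the level is ωB97M-V/def2-TZVP//B3LYP-D3(BJ)/def2-SVP in the gas phase and the energies are given in electronic energy, unless something else is named; a barrier is counted from the separated molecules. Each member's transition state is the exo one; the endo paths are not compared here.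

Take the members in pairs. To begin with, the barrier in electronic energy above the separated molecules at ωB97M-V/def2-TZVP//B3LYP-D3(BJ)/def2-SVP in the gas phase for the fluoro member, 15.3 kcal/mol, and that for the trifluoromethyl member, 15.7 kcal/mol, are about the same. Next, the barrier in electronic energy above the separated molecules at ωB97M-V/def2-TZVP//B3LYP-D3(BJ)/def2-SVP in the gas phase for the methylthio member, 15.3 kcal/mol, and that for the chloro member, 15.8 kcal/mol, are about the same. A third pair brings oxygen and nitrogen together: the barrier in electronic energy above the separated molecules at ωB97M-V/def2-TZVP//B3LYP-D3(BJ)/def2-SVP in the gas phase for the methoxy member, 16.7 kcal/mol, is higher than that for the nitro member, 15.3 kcal/mol. The last pair is this: the barrier in electronic energy above the separated molecules at ωB97M-V/def2-TZVP//B3LYP-D3(BJ)/def2-SVP in the gas phase for the bromo member, 15.7 kcal/mol, and that for the methyl member, 15.7 kcal/mol, are about the same.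

How wide is the spread across all eight? The series covers a range of 1.4 kcal/mol between the lowest and the highest value of the barrier in electronic energy above the separated molecules at ωB97M-V/def2-TZVP//B3LYP-D3(BJ)/def2-SVP in the gas phase in the series.

What about the step as a whole? Two members with different joining atoms make a first test. For sulfur, the calculation arrives at a reaction energy for the methylthio member of -45.5 kcal/mol in electronic energy between the separate, relaxed molecules of the two sides at ωB97M-V/def2-TZVP//B3LYP-D3(BJ)/def2-SVP in the gas phase. Beside it stands a reaction energy for the nitro member of -49.9 kcal/mol in electronic energy between the separate, relaxed molecules of the two sides at ωB97M-V/def2-TZVP//B3LYP-D3(BJ)/def2-SVP in the gas phase.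

The energies leave the structure at the saddle point open. How far have the bonds come there? For this question and the charges, charges are IAO charges and bond orders are Wiberg bond orders in the IAO basis, at B3LYP-D3(BJ)/def2-SVP. In the optimised structures, the transition state is early in all eight members.

That leaves the question of which new bond has come further, and each member has to be asked separately. At the transition state of the fluoro member, C6-C9 is further along than C4-C1: C4-C1 at the transition state of the fluoro member, 2.50 Å, is longer than C6-C9, 2.06 Å. At the transition state of the trifluoromethyl member, C4-C1 is less advanced than C6-C9: C6-C9 at the transition state of the trifluoromethyl member, 2.11 Å, is shorter than C4-C1, 2.48 Å. C6-C9 is further along than C4-C1 at the transition state of the methylthio member: C6-C9 at the transition state of the methylthio member, 2.08 Å, is shorter than C4-C1, 2.39 Å.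

Distances for the next three members can stand in a row: C4-C1 at the transition state of the chloro member, 2.45 Å, is longer than C6-C9, 2.09 Å; C4-C1 at the transition state of the methoxy member, 2.39 Å, is longer than C6-C9, 2.08 Å; C6-C9 at the transition state of the nitro member, 2.12 Å, is shorter than C4-C1, 2.42 Å. Two members remain: C6-C9 at the transition state of the bromo member, 2.09 Å, is shorter than C4-C1, 2.45 Å, and C6-C9 at the transition state of the methyl member, 2.08 Å, is shorter than C4-C1, 2.46 Å.

One atom is still unasked, the one that carries the varied group. What charge does C6 hold at the saddle point from member to member? Across the series, in rising order of the charge on C6 at the transition state: the methylthio member, -0.20 e; the bromo member, -0.16 e, and the trifluoromethyl member, -0.16 e, about the same; the chloro member, -0.11 e; the methyl member, -0.08 e, and the nitro member, -0.08 e, about the same; the methoxy member, 0.11 e; the fluoro member, 0.19 e.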